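The forecaster's first thought on seeing the structures was a cyclic fragmentation. I lay the structures out before I follow that thought. The reactant is `CC(C)CNNC(=O)O`. With its reacting atoms marked it reads `C[CH:2](C)[CH2:6][NH:9][NH:1]C(=O)O`. The products are `C[CH2:2]C` and `[CH2:6]=[NH+:9]/[N:1]=C(\[O-])O`. I read the changes off the drawing. H1 sits on N1. N1 is bonded to N9, N9 to C6, and C6 to C2. C2 carries two methyl groups. N1-H1 breaks. C2-H1 forms. C2-C6 breaks. That releases propane and leaves the fragment with both nitrogens behind.

Now the forecaster's reasoning, kept brief. The forecaster pictured H1 moving from N1 to C2 through a small ring of reacting atoms. It reasoned that such a ring would force a bent transfer of the hydrogen, and that this would add to the barrier. The forecaster argued that an unactivated carbon-carbon bond would be costly to cleave. It thought that the separated charges drawn in the second product would be costly as well in the absence of a solvent. The forecaster assumed that the carboxyl group on N1 and the methyl groups on C2 would soften the cost without removing it. From these three costs the forecaster expected its value for the barrier. The forecaster reasoned that a step of this kind should have a late transition state. It therefore expected the hydrogen to stand closer to C2 than to N1 at that point.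

I turn to the calculation and begin with geometry. I start with the hydrogen where it begins. The optimised reactant has N1-H1 at 1.02 Å at the reactant end of the path. At the saddle point I find N1-H1 at 1.27 Å at the transition state. On this length, the forecast of 1.30 Å for N1-H1 was 0.03 Å too long, which counts as a hit. Next I look at the other side of the same hydrogen. The computed structure shows C2-H1 at 1.43 Å. The forecast of 1.40 Å for C2-H1 was 0.03 Å too short, which counts as a hit. But the guess that the hydrogen would stand closer to C2 than to N1 does not hold: it is still closer to N1. For reference, the finished bond in propane has C2-H1 at 1.10 Å at the product end of the path. Then the carbon-carbon bond. It starts with C2-C6 at 1.54 Å at the reactant end of the path, and the saddle point has C2-C6 at 2.28 Å at the transition state.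

Lengths alone do not tell me how much of each change is done. I need bond orders. A word on terms: by bond order is meant the Wiberg bond order in the IAO basis, by charge the IAO charge, at B3LYP-D3(BJ)/def2-SVP. For the hydrogen leaving nitrogen, N1-H1 has made 44% of its change in bond order at the transition state. For the hydrogen arriving at carbon, C2-H1 has made 41% of its change in bond order. For the cleaving bond, C2-C6 has made 60% of its change in bond order. I also note that on average the three forming and breaking bonds stand at 48% of their change in bond order. Regarding the position of the saddle point along the path, the blind forecast that the transition state would be late does not hold: the transition state is central.

What remains is the height. I fix the convention once: the level is ωB97M-V/def2-TZVP//B3LYP-D3(BJ)/def2-SVP in the gas phase and the energies are given in electronic energy, unless something else is named; a barrier is counted from the minimum at the reactant end of the path. The climb from the reactant comes out as a 71.8 kcal/mol barrier in electronic energy above the minimum at the reactant end of the path at ωB97M-V/def2-TZVP//B3LYP-D3(BJ)/def2-SVP in the gas phase. Set against that number, the blind forecast of 55.0 kcal/mol for the barrier in electronic energy above the minimum at the reactant end of the path at ωB97M-V/def2-TZVP//B3LYP-D3(BJ)/def2-SVP in the gas phase was 16.8 kcal/mol too low.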